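The ring in which the bonds change at the saddle point has four atoms, and the drawn reaction names them: `C[NH:3][C@H:2](C)/[N:8]=[CH:9]/N>>C[NH:3][C@H:9](N)/[N:8]=[CH:2]\C`. Take the left side as you would a substrate on a route plan. N3 carries a methyl group and a hydrogen and is bonded to C2, which also carries a methyl group and a hydrogen. C2 is bonded to N8, N8 is double-bonded to C9, and C9 holds an amino group. On the right side N3 sits on C9, beside that amino group, and the double bond from N8 now runs to C2. So the methylamino group has moved from one end of the chain C2, N8, C9 to the other end. N3-C9 forms, C2-N3 breaks, C9-N8 drops to a single bond and C2-N8 rises to a double bond, in the same step, through the ring of N3, C2, N8 and C9.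

The saddle point and the minima on both sides were optimised at B3LYP-D3(BJ)/def2-SVP, and each of the other levels here is a single point on those geometries. Someone who makes molecules wants two answers from this. How high is the barrier, and how far does that number differ from one level to another? The level is B3LYP-D3(BJ)/def2-SVP in the gas phase and the energies are given in electronic energy, unless something else is named; a barrier is counted from the minimum at the reactant end of the path. For this step the calculation finds a 61.2 kcal/mol barrier in electronic energy above the minimum at the reactant end of the path at B3LYP-D3(BJ)/def2-SVP in the gas phase. The step as a whole comes with a 9.9 kcal/mol reaction energy in electronic energy between the minima at the two ends of the path at B3LYP-D3(BJ)/def2-SVP in the gas phase.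

What happens to these numbers at another level? On those same geometries, the next single points return a 61.8 kcal/mol barrier in electronic energy above the minimum at the reactant end of the path at B3LYP/def2-SVP//B3LYP-D3(BJ)/def2-SVP in the gas phase. For the step as a whole they return a 10.0 kcal/mol reaction energy in electronic energy between the minima at the two ends of the path at B3LYP/def2-SVP//B3LYP-D3(BJ)/def2-SVP in the gas phase. In electronic energy in the gas phase, the change from B3LYP-D3(BJ)/def2-SVP to B3LYP/def2-SVP//B3LYP-D3(BJ)/def2-SVP moves the barrier, counted from the minimum at the reactant end of the path, by 0.7 kcal/mol, which counts as about the same.

On those geometries the saddle point then stands at a 62.0 kcal/mol barrier in electronic energy above the minimum at the reactant end of the path at M06-2X/def2-TZVP//B3LYP-D3(BJ)/def2-SVP in the gas phase. The two ends of the step come with a 9.2 kcal/mol reaction energy in electronic energy between the minima at the two ends of the path at M06-2X/def2-TZVP//B3LYP-D3(BJ)/def2-SVP in the gas phase. In electronic energy in the gas phase, the change from B3LYP-D3(BJ)/def2-SVP to M06-2X/def2-TZVP//B3LYP-D3(BJ)/def2-SVP moves the barrier, counted from the minimum at the reactant end of the path, by 0.8 kcal/mol, which counts as about the same.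

The last single points on those geometries put the saddle point at a 60.4 kcal/mol barrier in electronic energy above the minimum at the reactant end of the path at ωB97M-V/def2-TZVP//B3LYP-D3(BJ)/def2-SVP in the gas phase. The step as a whole carries an 8.7 kcal/mol reaction energy in electronic energy between the minima at the two ends of the path at ωB97M-V/def2-TZVP//B3LYP-D3(BJ)/def2-SVP in the gas phase. In electronic energy in the gas phase, the change from B3LYP-D3(BJ)/def2-SVP to ωB97M-V/def2-TZVP//B3LYP-D3(BJ)/def2-SVP moves the barrier, counted from the minimum at the reactant end of the path, by 0.8 kcal/mol, which counts as about the same.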